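`O=[C:4]([CH:7]=[N+:2]=[N-:9])[CH2:5]C(F)(F)F`

In this case a carbonyl carbon, C4, stands between two further carbons: C7, which carries a diazo group and one hydrogen, and C5, a methylene carbon that carries a trifluoromethyl group. The reaction as drawn is `O=[C:4]([CH:7]=[N+:2]=[N-:9])[CH2:5]C(F)(F)F>>[N:9]#[N:2].O=[C:4]=[CH:7][CH2:5]C(F)(F)F`. The step drawn here, read from left to right, is a Wolff rearrangement. The left side is a single molecule, a diazo ketone. Its diazo group is a chain of two nitrogens, N2 and N9, joined to C7 through a double bond, with a formal positive charge on N2 and a formal negative charge on N9. The right side holds two molecules, and neither carries a formal charge. One is dinitrogen, made up of N2 and N9 alone. The other is a ketene, in which the oxygen on C4 stands at the end of two adjacent double bonds. Two bonds drawn on the left are gone on the right: C7-N2, whose loss separates the two nitrogens from the carbon skeleton, and C5-C4, whose loss detaches the methylene carbon from the carbonyl carbon. One bond is new: C5-C7, which places the methylene carbon on the carbon that bore the diazo group. C4-C7 rises to a double bond, and N2-N9, drawn double on the left, is a triple bond in dinitrogen. Each reaction energy is the difference between the separate, relaxed molecules of the two sides: what the product side has, less what the reactant side has; throughout this class one molecule becomes two; everything here is at B3LYP-D3(BJ)/def2-SVP in the gas phase, the geometries and harmonic frequencies too; 298.15 K, every species an ideal gas at 1 atm. For this step the calculation gives a reaction energy of -23.4 kcal/mol in electronic energy and of -36.3 kcal/mol in free energy: its correction is -12.9 kcal/mol. The entropy term alone comes to -11.1 kcal/mol: two molecules move and turn freely where one did, and what was vibration is now free motion; the remaining -1.8 kcal/mol of the correction comes from zero-point energy and thermal enthalpy. Across all classes, over 8,144 computed steps in which one molecule becomes two (none larger than 24 non-hydrogen atoms), the corrections have their median at -15.1 kcal/mol; -17.1 kcal/mol to -13.3 kcal/mol holds four in five; for a step whose class is not counted, that gives: electronic reaction energy less 15.1 kcal/mol, margin 2.0 kcal/mol. The margin is too narrow for some kinds of splitting, though, which take off about 18 kcal/mol. In this class by itself 110 steps are counted: a median correction of -12.7 kcal/mol, with four in five from -13.3 kcal/mol to -12.1 kcal/mol; the step told here stands inside that range. To estimate the reaction energy in free energy of a further step of this class, take 12.7 kcal/mol off its electronic reaction energy and allow 0.6 kcal/mol, that range's farthest reach from its median; what the margin covers is the correction's spread, not the error of a reaction energy. This step by the coarser rule: -38.5 kcal/mol, against -36.3 kcal/mol from the calculation, a gap of 2.2 kcal/mol, outside that rule's margin of 2.0 kcal/mol. The class's rule, worked likewise: -23.4 kcal/mol less 12.7 kcal/mol gives -36.1 kcal/mol, 0.2 kcal/mol from the computed -36.3 kcal/mol, inside the class's margin of 0.6 kcal/mol; of the two the class's rule lands nearer. On the same geometries the more reliable ωB97M-V/def2-TZVP gives this step an electronic reaction energy of -35.2 kcal/mol.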